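`Fc1ccccc1[C:5]#[N+:2][S-:8].COC(=O)[CH:6]=[CH2:1]`

Note to self, keeping the two reactions straight. Same in both: the alkene partner `[CH2:1]=[CH:6]C(=O)OC`, the three-atom chain C5, N2, S8 that adds across it, and the set of bond changes. C5-C1 forms, S8-C6 forms, C1-C6 drops to a single bond, and C5-N2, drawn triple in the reactant, is drawn double in the product. Each product is a five-membered ring with sulfur and nitrogen bonded to each other, and an ester group sits on the ring carbon bound to sulfur.

What differs is the group on C5: 2-fluorophenyl in `Fc1ccccc1[C:5]#[N+:2][S-:8]`, (methoxycarbonyl)methyl in `COC(=O)C[C:5]#[N+:2][S-:8]`. In the first, C5 is attached to a ring carbon of a benzene ring, with fluorine on the neighbouring ring position. In the second, C5 is attached to a methylene carbon that carries an ester group of its own. Either way the group stands directly on a reacting atom, one that takes on a new bond, C5-C1. S8, the other end of the chain, is two bonds away from C5.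

Questions to keep open. Does the swap change the barrier, and in which direction? Does anything change at the new bond on C5? Does anything reach the S8 end of the chain? Where does each reaction finish?

The level is ωB97M-V/def2-TZVP//B3LYP-D3(BJ)/def2-SVP in the gas phase and the energies are given in electronic energy, unless something else is named; a barrier is counted from the separated molecules. In the calculation, going from the 2-fluorophenyl member to the (methoxycarbonyl)methyl member lowers the barrier in electronic energy above the separated molecules at ωB97M-V/def2-TZVP//B3LYP-D3(BJ)/def2-SVP in the gas phase by 1.1 kcal/mol, from 5.4 kcal/mol to 4.3 kcal/mol.

Now the two transition states, bond by bond. By bond order is meant the Wiberg bond order in the IAO basis, by charge the IAO charge, at B3LYP-D3(BJ)/def2-SVP. As for the place on the path, the transition state is early in both members. The group sits on C5. The bond to ask about next is C5-C1, then S8-C6, along with the atoms that carry them. Setting the two members side by side, the two members are about the same in the mean share of their change in bond order that the two forming bonds have made, the charge on C5, the charge on C1, the charge on C6 and the synchronicity, all at the transition state.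

That leaves S8, the atom at the end of the chain that bonds to C6. The charge on S8 at the transition state of the 2-fluorophenyl member, 0.08 e, is more positive than that at the transition state of the (methoxycarbonyl)methyl member, 0.04 e.

Then the finish, with the ring closed: the reaction energy in electronic energy between the separate, relaxed molecules of the two sides at ωB97M-V/def2-TZVP//B3LYP-D3(BJ)/def2-SVP in the gas phase for the 2-fluorophenyl member, -52.1 kcal/mol, is higher than that for the (methoxycarbonyl)methyl member, -54.5 kcal/mol.

The optimised structures carry their own energies too: the barrier in electronic energy above the separated molecules at B3LYP-D3(BJ)/def2-SVP in the gas phase for the 2-fluorophenyl member, 1.1 kcal/mol, is higher than that for the (methoxycarbonyl)methyl member, -2.3 kcal/mol.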